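Start with what sits around the reacting atoms in `CCO[C@@H](C)[CH:9]=[O+:8][BH-:6](C)C>>CCO[C@@H](C)[CH2:9][O:8][B:6](C)C`. C9 carries one hydrogen and a neighbouring carbon, and that neighbour bears an ethoxy group and a methyl group. O8 links C9 to B6, and B6 carries two methyl groups and H6. As drawn, O8 has a formal plus charge and B6 a formal minus charge, and both charges are gone on the product side.

As drawn, from left to right, this step is a hydride shift from boron to carbon in the Lewis adduct of a borane and a carbonyl compound. So H6-C9 forms, B6-H6 breaks, and C9-O8 drops to a single bond.

From these structures one would expect C9 to be strongly electrophilic and H6 to be hydridic. The forecaster reasoned that the ethoxy oxygen would keep C9 electrophilic. The forecaster judged that the two methyl groups would make B6 a moderate but adequate hydride donor. The bent path of H6 should add to the climb. The collapse of a charge-separated adduct should hold the climb down. For the overall change, the forecaster reasoned that a weak carbon-oxygen pi bond and B6-H6 would be traded for H6-C9 and a strong boron-oxygen sigma bond. Erasing the charge separation should add to the gain, and the step should run strongly downhill.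

Now to the calculation. What follows is electronic energy at ωB97M-V/def2-TZVP on geometries from B3LYP-D3(BJ)/def2-SVP in the gas phase wherever nothing else is named, with each barrier counted from the reactant at its lowest located minimum. The saddle point comes with a 12.7 kcal/mol barrier in electronic energy above the reactant at its lowest located minimum at ωB97M-V/def2-TZVP//B3LYP-D3(BJ)/def2-SVP in the gas phase. Concerning the height of that climb, the blind forecast of 12.0 kcal/mol for the barrier in electronic energy above the reactant at its lowest located minimum at ωB97M-V/def2-TZVP//B3LYP-D3(BJ)/def2-SVP in the gas phase was 0.7 kcal/mol too low, which counts as a hit.

That count starts at the reactant's lowest minimum. The path has a minimum of its own at the reactant end, and a count can start there too. Started there, the same saddle point shows an 11.8 kcal/mol barrier in electronic energy above the minimum at the reactant end of the path at ωB97M-V/def2-TZVP//B3LYP-D3(BJ)/def2-SVP in the gas phase.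

Next, keep the geometries and change the level. With the saddle point and the minima on both sides kept as optimised at B3LYP-D3(BJ)/def2-SVP, the barrier in electronic energy above the reactant at its lowest located minimum in the gas phase comes to 12.7 kcal/mol at B3LYP-D3(BJ)/def2-SVP, 12.2 kcal/mol at B3LYP-D3(BJ)/6-31G(d), 13.4 kcal/mol at M06-2X/6-31G(d), 12.1 kcal/mol at PBE0-D3(BJ)/def2-SVP and 12.7 kcal/mol at ωB97M-V/def2-TZVP. Each of these levels can then be set against the level that produced the geometries. First, in electronic energy in the gas phase, the change from B3LYP-D3(BJ)/def2-SVP to B3LYP-D3(BJ)/6-31G(d)//B3LYP-D3(BJ)/def2-SVP moves the barrier, counted from the reactant at its lowest located minimum, by 0.5 kcal/mol, which counts as about the same. Second, in electronic energy in the gas phase, the change from B3LYP-D3(BJ)/def2-SVP to M06-2X/6-31G(d)//B3LYP-D3(BJ)/def2-SVP moves the barrier, counted from the reactant at its lowest located minimum, by 0.7 kcal/mol, which counts as about the same. Third, in electronic energy in the gas phase, the change from B3LYP-D3(BJ)/def2-SVP to PBE0-D3(BJ)/def2-SVP//B3LYP-D3(BJ)/def2-SVP moves the barrier, counted from the reactant at its lowest located minimum, by 0.6 kcal/mol, which counts as about the same.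

Solvent comes last, and the calculation has four continuum settings for it. With toluene, going from the gas phase to a conductor-like polarizable continuum model of toluene at B3LYP-D3(BJ)/def2-SVP, in electronic energy, raises the barrier, counted from the reactant at its lowest located minimum, by 1.6 kcal/mol. In the second toluene setting, going from the gas phase to the SMD (solvation model based on density) continuum model of toluene at B3LYP-D3(BJ)/def2-SVP, in electronic energy, raises the barrier, counted from the reactant at its lowest located minimum, by 1.9 kcal/mol. With acetonitrile, going from the gas phase to a conductor-like polarizable continuum model of acetonitrile at B3LYP-D3(BJ)/def2-SVP, in electronic energy, raises the barrier, counted from the reactant at its lowest located minimum, by 2.8 kcal/mol. In the second acetonitrile setting, going from the gas phase to the SMD (solvation model based on density) continuum model of acetonitrile at B3LYP-D3(BJ)/def2-SVP, in electronic energy, raises the barrier, counted from the reactant at its lowest located minimum, by 3.7 kcal/mol.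

What remains is where the step leads. The product side has B6 bound to O8 and two methyl groups, and the former H6 sits on C9. The step has a reaction energy of -47.8 kcal/mol in electronic energy between the minima at the two ends of the path at ωB97M-V/def2-TZVP//B3LYP-D3(BJ)/def2-SVP in the gas phase. The path shows a reaction energy of -48.6 kcal/mol in electronic energy between the minima at the two ends of the path at B3LYP-D3(BJ)/def2-SVP in the gas phase. The calculation also has a reaction energy of -47.9 kcal/mol in electronic energy between the separate, relaxed molecules of the two sides at ωB97M-V/def2-TZVP//B3LYP-D3(BJ)/def2-SVP in the gas phase. The blind forecast of -40.0 kcal/mol for the reaction energy in electronic energy between the separate, relaxed molecules of the two sides at ωB97M-V/def2-TZVP//B3LYP-D3(BJ)/def2-SVP in the gas phase was 7.9 kcal/mol too high.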